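Notes to self, starting from the groups around the reacting atoms as drawn: `CCC(=O)[C:2]1=[CH:1][O:8][C:9]1(C)C>>CCC(=O)[C:2]([CH:1]=[O:8])=[C:9](C)C`. The step drawn here, read from left to right, is a four-electron ring opening of a 2H-oxete.

C2 carries a propanoyl group, bonded through its carbonyl carbon. C9 carries two methyl groups, and C1 carries one hydrogen. The reactant has a four-membered ring made of C1, C2, C9 and O8. Within that ring, C1 and C2 share the double bond, while O8 is singly bonded to both C1 and C9, and C9 is singly bonded to C2. The product has no ring. It is an open-chain molecule with a ketone and an aldehyde on the same alkene carbon, C2. The aldehyde group is C1 with its hydrogen and O8, and the alkene partner of C2 is C9 with its two methyl groups. Getting from one drawing to the other takes four bond changes. O8-C9 breaks. O8-C1 rises to a double bond. C2-C9 rises to a double bond. C1-C2 drops to a single bond.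

One level serves throughout, B3LYP-D3(BJ)/def2-SVP, and the energies are electronic; a solvent model enters by single points alone, on the geometries optimised in the gas phase; every barrier is taken from the reactant at its lowest located minimum. For this step the calculation gives a barrier of 19.7 kcal/mol in the gas phase and of 17.9 kcal/mol in a conductor-like polarizable continuum model of acetonitrile: the change of medium shifts the barrier by -1.8 kcal/mol. Taking the 318 counted steps of the class together, the median of the shifts is -1.7 kcal/mol, and -2.4 kcal/mol to -0.8 kcal/mol is the span of eight in ten; this step belongs to those counted and lies within that span. Should a further step of the class come up, the barrier in the conductor-like model of acetonitrile is estimated as the one in the gas phase less 1.7 kcal/mol, in most cases within 0.9 kcal/mol, the span's greatest distance from the median; what the margin covers is the shift's spread among the counted steps, not a model's error; at 0.9 kcal/mol the margin is over half of the median's 1.7 kcal/mol: the rule says which way the barrier shifts rather than how far. Carried out on this step, the rule gives 19.7 kcal/mol less 1.7 kcal/mol, that is 18.0 kcal/mol, beside 17.9 kcal/mol computed in the conductor-like model of acetonitrile, so that 0.1 kcal/mol lies between the two, inside the margin; with nothing taken off the gap would be 1.8 kcal/mol.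

How often such an estimate holds was counted on some computed cases of the class; for further cases it may hold less often.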